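The propanoyl member: `CCC(=O)c1cc[c:9](-[c:4]2[n:1][o:3][c:7](=O)[o:6]2)cn1>>CCC(=O)c1cc[c:9]([N:1]=[C:4]=[O:6])cn1.O=[C:7]=[O:3]`. The oxazol-2-yl member: `O=[c:7]1[o:3][n:1][c:4](-[c:9]2ccc(-c3ncco3)nc2)[o:6]1>>O=[C:7]=[O:3].c1coc(-c2cc[c:9]([N:1]=[C:4]=[O:6])cn2)n1`. Taken from left to right as drawn, the one reaction is a loss of carbon dioxide from a dioxazolone to an isocyanate (the Lossen type) and so is the other.

The single change between the two structures: the propanoyl group of the propanoyl member is replaced by an oxazol-2-yl group in the oxazol-2-yl member. Left-hand side, each member: one molecule, a pyridine ring with a five-membered dioxazolone ring attached to C9 through C4. That ring runs C4, N1, O3, C7, O6 and back to C4, with a carbonyl oxygen on C7. Right-hand side, each member: two molecules. One is the pyridine with an isocyanate chain N1, C4, O6 on C9; the other is carbon dioxide, made up of C7, O3 and the carbonyl oxygen of the dioxazolone. Bonds, for both members: C9-N1 forms. C9-C4, N1-O3 and C7-O6 break, and the five-membered ring is gone. C4-O6 rises to a double bond, and O3-C7 rises to a double bond.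

Now the place of the changed group. On both sides of the reaction it stands on the pyridine carbon next to the ring nitrogen, three ring bonds from C9 whichever way round you count, so it is on none of the atoms whose bonds change and next to none of them. The propanoyl group is attached through its carbonyl carbon, the oxazol-2-yl group through the ring carbon between its oxygen and its nitrogen.

Reaction energies are ranked with their signs, the more negative being the lower, and not ranked at 1.0 kcal/mol or less apart; a reaction energy is, for both members, the difference between the separate, relaxed molecules of the two sides, left-hand side subtracted from right-hand side; structures are not part of the comparison: reactants and products are the gas-phase ones in both media; the four reaction energies are electronic energies, computed at B3LYP-D3(BJ)/def2-SVP. Taken in the gas phase, the reaction energy is -43.1 kcal/mol in the propanoyl member's case and -42.0 kcal/mol in the oxazol-2-yl member's, so that the propanoyl member lies 1.1 kcal/mol lower. The reaction energies in a conductor-like polarizable continuum model of toluene are -42.7 kcal/mol (the propanoyl member) and -41.7 kcal/mol (the oxazol-2-yl member): a difference of 1.0 kcal/mol, too close to call. The difference, the oxazol-2-yl member's reaction energy less the propanoyl member's, is what a formal exchange would cost or give: the oxazol-2-yl member's reaction forwards together with the propanoyl member's backwards. On going from the gas phase to the conductor-like model of toluene the reaction energy of the propanoyl member shifts by +0.4 kcal/mol, the one of the oxazol-2-yl member by +0.3 kcal/mol; that takes the difference from +1.1 kcal/mol to +1.0 kcal/mol: a change of 0.1 kcal/mol. For 269 pairs from 190 reactions of the class, this change of medium shifts a reaction energy by 0.6 kcal/mol and the difference within a pair by 0.1 kcal/mol, median sizes; in eight pairs out of ten the difference changes by at most 0.3 kcal/mol; a lower member can be named in the gas phase in 104 pairs: in the conductor-like model of toluene the same member is lower in 100, the other in none, and the call is too close in 4; this pair was itself counted. If a further pair from the class is to be judged, no correction is applied: the difference in the gas phase is taken over in the conductor-like model of toluene, and eight times out of ten that misses by 0.3 kcal/mol or less; of the 104 ranked pairs the ranking survives in 100; for a single reaction energy the median shift is 0.6 kcal/mol, two times the difference's 0.1 kcal/mol or more; the counts compare one setting with the other and give no verdict on the continuum model. The rule, applied to this pair, misses by 0.1 kcal/mol, within the 0.3 kcal/mol allowed; and a ranking is possible in the gas phase (the propanoyl member lower) but not in the conductor-like model of toluene.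

How often such an estimate holds was counted on some computed cases of the class; for further cases it may hold less often.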